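`N#Cc1ccc([C@H:9]2[CH:2]=[CH:7][CH2:8][S@@:4](=O)[O:5]2)cc1`

Two bonds have to break in this step, C8-S4 and C9-O5, and the bonds to be made are double bonds, as the drawing shows: `N#Cc1ccc([C@H:9]2[CH:2]=[CH:7][CH2:8][S@@:4](=O)[O:5]2)cc1>>N#Cc1ccc(/[CH:9]=[CH:2]/[CH:7]=[CH2:8])cc1.O=[S:4]=[O:5]`. As drawn, from left to right, this step is a retro-hetero-Diels-Alder loss of sulfur dioxide from a sultine to a diene.

I read a picture like this by walking round the ring on the left. C9 carries the aryl ring with its cyano group at the para position and is joined to O5 and C2. C2 is double-bonded to C7, C7 goes on to the methylene carbon C8, and C8 is joined to S4. S4 carries a second oxygen and closes the ring through O5, so the ring as drawn has six atoms. On the right, the chain C9, C2, C7, C8 stands alone with the aryl ring, and S4 leaves with both its oxygens. C2-C9 rises to a double bond, C8-C7 rises to a double bond, and C7-C2 drops to a single bond. O5-S4 rises to a double bond in the sulfur dioxide. The aryl ring and its cyano group come through the drawing unchanged, and the two stereocentres at C9 and S4 are gone on the right.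

Bond orders are Wiberg bond orders in the IAO basis and charges are IAO charges. Barriers are counted from the minimum at the reactant end of the path; unless something else is named they are given in electronic energy, in the gas phase, at B3LYP-D3(BJ)/def2-SVP.

Look at the atoms of C8-S4 and C9-O5: at 2% of the stretch of the path in which the bonds change the electronic energy at B3LYP-D3(BJ)/def2-SVP in the gas phase is 4.5 kcal/mol above the minimum at the reactant end of the path, with C8-S4 at 1.91 Å (bond order 0.78), C9-O5 at 1.47 Å (0.88).

Where does the transition state lie? The transition state lies at 40% of the stretch of the path in which the bonds change. What do C8-S4 and C9-O5 look like at that point? At 40% of the stretch of the path in which the bonds change the electronic energy at B3LYP-D3(BJ)/def2-SVP in the gas phase is 17.0 kcal/mol above the minimum at the reactant end of the path, with C8-S4 at 2.19 Å (bond order 0.47), C9-O5 at 1.96 Å (0.41).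

How high is that point? The climb comes out as a barrier of 17.0 kcal/mol in electronic energy above the minimum at the reactant end of the path at B3LYP-D3(BJ)/def2-SVP in the gas phase. Beside it stands a barrier of 20.6 kcal/mol in electronic energy above the minimum at the reactant end of the path at ωB97M-V/def2-TZVP//B3LYP-D3(BJ)/def2-SVP in the gas phase.

How much of their change in bond order have C8-S4 and C9-O5 made there? The two breaking bonds have made 51% of their change in bond order at the transition state, on average: by that measure (under 40% early, over 60% late) it is central; where it lies on the way, in per cent of the stretch, is another measure. In the calculation the transition state is endo, and the reacting atoms form a ring of six atoms. Along the path the bonds change in one stage.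

Turn again to C8-S4 and C9-O5: at 98% of the stretch of the path in which the bonds change the electronic energy at B3LYP-D3(BJ)/def2-SVP in the gas phase is 6.6 kcal/mol above the minimum at the reactant end of the path, with C8-S4 at 2.79 Å (bond order 0.09), C9-O5 at 2.57 Å (0.05). At 98% of that stretch the path is not yet at its end: the energy there lies 2.4 kcal/mol above the minimum at the product end of the path. The step carries a reaction energy in electronic energy between the minima at the two ends of the path at B3LYP-D3(BJ)/def2-SVP in the gas phase that comes to 4.2 kcal/mol.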